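`CC(C)/[CH:7]=[S+:1]/[O-:4].C[C:9]#[C:5]c1ccccn1`

An isopropyl group and a hydrogen sit on C7, which is doubly bonded to S1, and S1 carries O4. S1 bears a formal positive charge and O4 a formal negative one. A methyl group sits on C9 and a pyridyl ring on C5, attached through the ring carbon next to its nitrogen, and these two carbons share a triple bond. The step as drawn runs `CC(C)/[CH:7]=[S+:1]/[O-:4].C[C:9]#[C:5]c1ccccn1>>CC(C)[C@@H:7]1[S:1][O:4][C:5](c2ccccn2)=[C:9]1C`.

The step drawn here, read from left to right, is a 1,3-dipolar cycloaddition of a sulfine (a thiocarbonyl oxide) to an alkyne.

Partner A is `CC(C)/[CH:7]=[S+:1]/[O-:4]`, which bears S1, O4 and C7, and partner B is `C[C:9]#[C:5]c1ccccn1`, which bears C5 and C9.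

Which bonds have to change? The drawn product has a ring of five atoms: C7, S1, O4, C5 and C9. Two new bonds close it, C7-C9 and O4-C5. C7-S1 drops to a single bond, and C9-C5 drops to a double bond.

What should the structures lead one to expect? The forecaster reasoned, mistakenly, that the pyridyl ring on C5 would stabilize negative character building there as O4 bonds, whereas attack by O4 at C5 would build that character on C9. It concluded that O4-C5 should be further along than C7-C9 at the transition state. The forecaster pictured O4-C5 as the shorter of the two forming bonds. The forecaster expected the isopropyl and methyl groups to loosen C7-C9 further. For the barrier, the forecaster reasoned that bending the linear triple bond should cost energy. It thought that a reactive sulfine should ease the electronic barrier. It expected the meeting of two molecules to add a free-energy penalty. The forecaster reasoned from these terms to a figure for the free-energy barrier.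

How far apart are the reacting atoms at the saddle point? The optimised structure has C7-C9 at 2.26 Å and O4-C5 at 2.23 Å at the transition state. At the other end of the path stand C7-C9 measuring 1.52 Å at the product end of the path and O4-C5 measuring 1.38 Å. The blind forecast of 2.25 Å for C7-C9 at the transition state is 0.01 Å shorter than the calculated value and counts as a hit. Turning to the carbon-oxygen contact, the forecast of 2.05 Å for O4-C5 is 0.18 Å shorter than the calculated value.

How far has each bond come? The bond orders are of Wiberg's kind, in the IAO basis and the charges are IAO charges, at B3LYP-D3(BJ)/def2-SVP. The saddle point carries a C7-C9 bond order of 0.32 at the transition state and an O4-C5 bond order of 0.26. The three bonds that lose order stand at a C7-S1 bond order of 1.35, a C9-C5 bond order of 2.38 and an S1-O4 bond order of 1.15. The two forming bonds have made 28% of their change in bond order on average. On the relative progress of the two forming bonds, the blind forecast that O4-C5 would be further along than C7-C9 at the transition state has the numbers leaning against it: they put C7-C9 ahead, though not by enough on every measure for a firm call.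

Where on the path does this point lie? The saddle point is early, and the path runs in one stage.

Which partner gives electrons? The gap from the HOMO of partner B to the LUMO of partner A at B3LYP-D3(BJ)/def2-SVP, 4.6 eV, is smaller than the gap from the HOMO of partner A to the LUMO of partner B at B3LYP-D3(BJ)/def2-SVP, 5.4 eV. Partner B has given up 0.03 e of charge at the transition state, and partner A has taken up 0.03 e of charge at the transition state.

What does it cost to bend each partner into shape? Energies are given in free energy (harmonic, 1 M) at ωB97M-V/def2-TZVP//B3LYP-D3(BJ)/def2-SVP in the gas phase, unless something else is named, and a barrier is counted from the separated molecules. The electronic distortion energy of partner B at B3LYP-D3(BJ)/def2-SVP in the gas phase, 14.7 kcal/mol, is larger than that of partner A, 11.0 kcal/mol. Against these costs stands an electronic interaction energy of -13.9 kcal/mol between the two distorted partners at the transition state at B3LYP-D3(BJ)/def2-SVP in the gas phase.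

How high is the free-energy barrier? The calculation arrives at a 36.0 kcal/mol barrier in free energy (harmonic, 1 M) above the separated molecules at ωB97M-V/def2-TZVP//B3LYP-D3(BJ)/def2-SVP in the gas phase. The blind forecast of 25.0 kcal/mol for the barrier in free energy (harmonic, 1 M) above the separated molecules at ωB97M-V/def2-TZVP//B3LYP-D3(BJ)/def2-SVP in the gas phase lies 11.0 kcal/mol under the calculated value.

Where does the step end? The ring closes with a -35.9 kcal/mol reaction energy in free energy (harmonic, 1 M) between the separate, relaxed molecules of the two sides at ωB97M-V/def2-TZVP//B3LYP-D3(BJ)/def2-SVP in the gas phase.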